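Question: how high is the barrier of the addition of `[CH2:7]=[C:2](C)[NH2:6]` to `N[CH:3]=[O:5]`, and how does the number move when the level of theory changes?

Answer. The bonds change in a ring of six atoms at the saddle point: C3, O5, H6, N6, C2 and C7. The labelled reaction is `N[CH:3]=[O:5].C[C:2](=[CH2:7])[NH2:6]>>[H]/[N:6]=[C:2](\C)[CH2:7][CH:3](N)[OH:5]`. Going round this ring in the drawn structures, C3-C7 forms between the methylene end of `[CH2:7]=[C:2](C)[NH2:6]` and the carbonyl carbon of `N[CH:3]=[O:5]`. O5-H6 forms, and N6-H6 breaks, so H6 passes from nitrogen to oxygen. C7-C2 drops to a single bond, C2-N6 rises to a double bond, and C3-O5 drops to a single bond. The product `[H]/[N:6]=[C:2](\C)[CH2:7][CH:3](N)[OH:5]` carries a hydroxyl group on C3 and an imine at C2.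

The saddle point and the minima on both sides were optimised at B3LYP-D3(BJ)/def2-SVP in the gas phase; every other level is a single point on those geometries. Two things are open. How high is the barrier at the level of the geometries? What does each of the other levels give for it?

As for the convention, barriers are counted from the separated molecules; unless something else is named they are given in electronic energy, in the gas phase, at B3LYP-D3(BJ)/def2-SVP. For the level of the geometries the calculation gives a barrier of 21.4 kcal/mol in electronic energy above the separated molecules at B3LYP-D3(BJ)/def2-SVP in the gas phase. For the next level in the row, the calculation gives a barrier of 26.1 kcal/mol in electronic energy above the separated molecules at B3LYP/def2-SVP//B3LYP-D3(BJ)/def2-SVP in the gas phase. With the other functional and the other basis set, it gives a barrier of 26.7 kcal/mol in electronic energy above the separated molecules at ωB97M-V/def2-TZVP//B3LYP-D3(BJ)/def2-SVP in the gas phase.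

Now the shifts against the geometries' own level, in the same order. According to the calculation, going from B3LYP-D3(BJ)/def2-SVP to B3LYP/def2-SVP//B3LYP-D3(BJ)/def2-SVP, in electronic energy in the gas phase, raises the barrier, counted from the separated molecules, by 4.6 kcal/mol. Likewise, going from B3LYP-D3(BJ)/def2-SVP to ωB97M-V/def2-TZVP//B3LYP-D3(BJ)/def2-SVP, in electronic energy in the gas phase, raises the barrier, counted from the separated molecules, by 5.2 kcal/mol.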